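Let us begin with the bonds that have to be made and broken in `O=[C:4]=[C:3](Cl)Cl.CC[C:1]#[C:7][Si](C)(C)C>>CC[C:1]1=[C:7]([Si](C)(C)C)[C:3](Cl)(Cl)[C:4]1=O`. C3-C7 forms and C4-C1 forms. No bond has to break outright, but C3-C4 drops to a single bond, and C1-C7 is drawn triple on the left and double on the right. The product carries a four-membered ring.

The step drawn here, read from left to right, is a [2+2] cycloaddition of a ketene with an alkyne to a cyclobutenone.

Partner A is `O=[C:4]=[C:3](Cl)Cl`, which bears C3 and C4, and partner B is `CC[C:1]#[C:7][Si](C)(C)C`, which bears C1 and C7. Now let us look at what sits on the four reacting carbons. C3 carries two chlorine atoms and C4 carries the oxygen. On the other side, C1 carries an ethyl group and C7 a trimethylsilyl group. So the two ends of each partner look quite different, and that gives us something to ask. Charges are IAO charges and bond orders are Wiberg bond orders in the IAO basis. Do the two new bonds grow at one pace, or does one of them run ahead? Which partner gives up electrons? And what does it cost to bend each partner into shape?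

Let us go to the saddle point, which shows C3-C7 at 2.73 Å and C4-C1 at 1.76 Å at the transition state. For reference, the cyclised end of the path has C3-C7 at 1.52 Å at the product end of the path and C4-C1 at 1.50 Å. Which of the two new bonds has come further? At the transition state, C4-C1 is further along than C3-C7. In bond order, C4-C1 stands at 51% of its change in bond order at the transition state, while C3-C7 stands at 12% of its change in bond order. And where does this point lie between the two ends of the path? The two forming bonds have made 31% of their change in bond order on average, and the transition state is early.

Next, the electrons. Which way do they flow? Partner B has given up 0.33 e of charge at the transition state. For C7, the path starts with C7 with a charge of -0.38 e at the reactant end of the path and then has C7 with a charge of -0.21 e at the transition state. For C4, we read C4 with a charge of 0.42 e at the reactant end of the path and then C4 with a charge of 0.31 e at the transition state.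

That brings us to energies. The level is B3LYP-D3(BJ)/def2-SVP in the gas phase, the energies are given in free energy (low modes after Grimme, 1 M) and a barrier is counted from the complex of the two partners, unless something else is named. Turning to the frontier orbitals of the two partners, the gap from the HOMO of partner A to the LUMO of partner B, 7.1 eV, is larger than the gap from the HOMO of partner B to the LUMO of partner A, 4.4 eV. What is the price of the shape change? The electronic distortion energy of partner A at B3LYP-D3(BJ)/def2-SVP in the gas phase, 28.3 kcal/mol, is larger than that of partner B, 6.7 kcal/mol. Set against this cost, the calculation has an electronic interaction energy of -31.9 kcal/mol between the two distorted partners at the transition state at B3LYP-D3(BJ)/def2-SVP in the gas phase.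

How high is the climb, then? From the complex, the step has a barrier of 13.8 kcal/mol at B3LYP-D3(BJ)/def2-SVP in the gas phase, in free energy (low modes after Grimme, 1 M), above the complex of the two partners. And where does it end? The step closes with a reaction energy of -41.8 kcal/mol at B3LYP-D3(BJ)/def2-SVP in the gas phase, in free energy (low modes after Grimme, 1 M), between the minima at the two ends of the path.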